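`[H]/N=[C:8](/C)[CH2:9][CH:5](O)[N:2](C)C`

Leave the arrows aside for a moment and look at what sits where in this chain. C5 carries a hydroxyl group, a hydrogen and the dimethylamino nitrogen N2, which gives you two heteroatoms on one carbon. Its neighbour C9 is a methylene group, and that methylene links C5 to C8. C8 is an imine carbon: it has a double bond to a nitrogen bearing one hydrogen, and it carries a methyl group as well. N2 carries two methyl groups, and the chain runs N2, C5, C9, C8. Notice that the molecule as drawn holds no ring. Here is the reaction you have to think through: `[H]/N=[C:8](/C)[CH2:9][CH:5](O)[N:2](C)C>>O[CH:5]=[CH2:9].[H]/N=[C:8](/C)[N:2](C)C`.

Compare the two sides atom by atom. What has to happen? N2-C8 forms, C9-C8 breaks, C5-N2 breaks, and C5-C9 rises to a double bond. Keep your eye on C5 and C8: N2 leaves one and arrives at the other. One molecule becomes two, an enol that keeps the hydroxyl group on C5 and an amidine in which N2 sits on C8. All of this belongs to one step, and at its transition state the reacting atoms form a ring of four atoms: N2, C5, C9 and C8.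

What should you expect from these structures alone? The forecaster reasoned that a ring of four atoms would force poor orbital overlap and so raise the barrier. It expected the hydroxyl group on C5 to stabilise positive charge on that carbon once C5-N2 lengthened. The forecaster thought that the imine carbon C8 would be electrophilic and ready to take up the lone pair of N2. The forecaster argued that negative charge developing on the imine nitrogen would help expel the C9 fragment, and that C9 would then close onto C5. The forecaster thought that this separation of charge would raise the energy. The forecaster concluded that stretching of C5-N2 would come first, with N2-C8 forming and C9-C8 breaking in a second, later phase. The forecaster pictured two distinguishable stages through one saddle. The forecaster reasoned that bond breaking would run ahead of bond making at the saddle, and that the transition state would be central.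

Now walk along the path with the calculation. The level is B3LYP-D3(BJ)/def2-SVP in the gas phase and the energies are given in electronic energy, unless something else is named; a barrier is counted from the minimum at the reactant end of the path. Charges are IAO charges and bond orders are Wiberg bond orders in the IAO basis. Three bonds deserve your eye throughout: the N2-C8 bond that forms and the two bonds that break, C9-C8 and C5-N2. Near the start of the stretch, where do those atoms stand? 3% into the stretch of the path in which the bonds change, the electronic energy at B3LYP-D3(BJ)/def2-SVP in the gas phase stands at 23.6 kcal/mol above the minimum at the reactant end of the path; N2-C8 is 2.19 Å long (bond order 0.11), C9-C8 is 1.57 Å long (0.96), C5-N2 is 1.44 Å long (0.97).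

Where does the top of the climb lie, and what do the same three bonds look like there? The transition state lies at 63% of the stretch of the path in which the bonds change. 63% into the stretch of the path in which the bonds change, the electronic energy at B3LYP-D3(BJ)/def2-SVP in the gas phase stands at 69.9 kcal/mol above the minimum at the reactant end of the path; N2-C8 is 1.56 Å long (bond order 0.81), C9-C8 is 2.28 Å long (0.29), C5-N2 is 1.72 Å long (0.63). The point at 63% of that stretch is not the path's end: its energy stands 57.9 kcal/mol above the minimum at the product end of the path. The step has a reaction energy in electronic energy between the minima at the two ends of the path at B3LYP-D3(BJ)/def2-SVP in the gas phase that comes to 12.0 kcal/mol.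

How high is the saddle that the molecule has to cross? The climb comes out as a barrier in electronic energy above the minimum at the reactant end of the path at B3LYP-D3(BJ)/def2-SVP in the gas phase that comes to 69.9 kcal/mol. Beside it stands a barrier in electronic energy above the minimum at the reactant end of the path at ωB97M-V/def2-TZVP//B3LYP-D3(BJ)/def2-SVP in the gas phase that comes to 71.4 kcal/mol. The blind forecast of 44.0 kcal/mol for the barrier in electronic energy above the minimum at the reactant end of the path at B3LYP-D3(BJ)/def2-SVP in the gas phase was 25.9 kcal/mol too low.

How far has each bond come at the saddle? Set the three bonds side by side in pairs. At the transition state, N2-C8 is further along than C5-N2, and C9-C8 is further along than C5-N2 at the transition state. At the transition state, C9-C8 and N2-C8 are about equally far along. The forecast that bond breaking would run ahead of bond making at the saddle does not hold. On the place of the saddle, the blind forecast that the transition state would be central holds: judged by how far the bond changes have come, the transition state is central.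

Do the bonds change together or one after the other? Along the path N2-C8 changes before C5-N2. The forecast that C5-N2 would stretch before N2-C8 formed does not hold. Turning to the sequence, the blind forecast that C5-N2 would change before C9-C8 along the path has the numbers leaning against it: they put C9-C8 ahead, though not by enough on every measure for a firm call. And the overall shape of the path? The forecast that the path would run in two stages does not hold: the path runs in one stage.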